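How far along its path does the saddle point of this step lie, and does the step go with the others of its class?

Let us start from the drawing, `CCC[C@H]1C[C@H:1]2[CH:7]=[N:6][C@:9]1(C)[N:5]=[N:8]2>>CCC[C@H]1C[CH:1]=[CH:7][N:6]=[C:9]1C.[N:8]#[N:5]`, and look at what sits on and next to the reacting atoms. C9 carries a methyl group and has no hydrogen. Its carbon neighbour in the ring is a methine carbon that bears a propyl group. C1 carries one hydrogen, and its carbon neighbour is a methylene group, which links it to that propyl-bearing carbon. C7 carries one hydrogen. N5, N6 and N8 carry no substituent.

The reactant is bicyclic, with C1 and C9 as its bridgeheads. One bridge is C7 and N6, joined by a double bond. Another is N5 and N8, also joined by a double bond. The third is the methylene carbon and the propyl-bearing carbon, joined by a single bond. Any two of the bridges, with the two bridgehead carbons, close a six-membered ring.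

The step drawn here, read from left to right, is a retro-Diels-Alder loss of dinitrogen from the bicyclic adduct of an azine and an alkene.

Two bonds break, and each joins a bridgehead carbon to the bridge of two nitrogens. C9-N5 breaks on one side, and N8-C1 breaks on the other. One of these bonds ends at the carbon with the methyl group, the other at the carbon with the hydrogen. N5-N8 rises to a triple bond, and those two atoms leave as dinitrogen.

The ring that stays behind is rebuilt along the chain C1, C7, N6, C9. C1-C7 rises to a double bond. C7-N6 drops to a single bond. C9-N6 rises to a double bond. The one double bond in the middle of that chain has thus given way to two double bonds at its ends, with the C7-N6 single bond between them.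

The organic product is a six-membered ring with one nitrogen atom. C9 keeps its methyl group and stays bonded to the propyl-bearing carbon, which remains a stereocentre as drawn. C1 keeps its hydrogen and stays bonded to the methylene group. Dinitrogen is the second product, made of N5 and N8 alone.

Energies are electronic, at B3LYP-D3(BJ)/def2-SVP in the gas phase, counted from the minimum at the reactant end of the path; how far a bond has come means the share made of its change in Wiberg bond order between the path's two ends. 6.6 kcal/mol up to the saddle point, -34.3 kcal/mol from end to end of the path. At the saddle point C9-N5 measures 1.81 Å (bond order 0.57) and N8-C1 measures 1.83 Å (bond order 0.58). There the two breaking bonds have come 38% of their way on the mean; in its class, 376 steps computed alike, the median is 39% and eight of ten lie between 36% and 42%: this step lies inside that span. Halved at the median of their reaction energies, -35.3 kcal/mol, these steps show a median of 38% at the saddle points of the more downhill half and of 39% in the other half: within a point of each other: in this class the two halves do not part; this step is of the less downhill half. Three classes computed alike, in the order of their median reaction energies, each with that median and with the median of how far the bonds have come at its saddle points: this step's class, 376 steps: -35.3 kcal/mol, 39%; a ring closure of an alpha-diazoimine to a 1,2,3-triazole, 88 steps: -20.4 kcal/mol, 20%; a Nazarov cyclisation, 147 steps: -5.0 kcal/mol, 41%. Within 3 points of the median of this step's class: there lie eight of ten or more of its steps, and so much a next step of the class has to allow for.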